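Three groups stand next to the bonds that change in `COC(=O)[C:10]1=[CH:6][C@H:1]2[O:4][C:8](=O)[C@@H:9]1[C:7](C)=[C:2]2OC>>COC(=O)[c:10]1[cH:6][cH:1][c:2](OC)[c:7](C)[cH:9]1.O=[C:8]=[O:4]`: a methyl ester on C10, a methyl group on C7 and a methoxy group on C2. As drawn, from left to right, this step is a retro-Diels-Alder loss of carbon dioxide from the bicyclic adduct of a 2-pyrone and an alkyne. The reactant `COC(=O)[C:10]1=[CH:6][C@H:1]2[O:4][C:8](=O)[C@@H:9]1[C:7](C)=[C:2]2OC` has C1 and C9 as bridgehead carbons, each with one hydrogen, joined by three bridges: C6 and C10, C2 and C7, and the lactone link of O4 and C8, where C8 also carries a carbonyl oxygen. C9 has the ester-bearing C10 and the methyl-bearing C7 as neighbours, and C1 has the methoxy-bearing C2 and C6, which carries a hydrogen. C10-C6 and C7-C2 are drawn as double bonds in the reactant, and C9-C10, C9-C7, C6-C1 and C1-C2 as single bonds. Two bonds break, C9-C8 and C1-O4, one at each bridgehead, and both lie on the lactone bridge. O4 and C8 leave as one molecule, `O=[C:8]=[O:4]`, in which O4-C8 rises to a double bond. C1, C2, C7, C9, C10 and C6 make up the benzene ring of `COC(=O)[c:10]1[cH:6][cH:1][c:2](OC)[c:7](C)[cH:9]1`. On that ring the ester on C10 stands para to the methoxy group on C2, and the methyl group on C7 stands ortho to that methoxy group and meta to the ester. Every barrier here is an electronic energy at B3LYP-D3(BJ)/def2-SVP; every barrier is taken from the reactant at its lowest located minimum; the geometries are those optimised in the gas phase, and a solvent model enters by single-point energies on them. This step's barrier stands at 15.2 kcal/mol in the gas phase and at 13.7 kcal/mol in a conductor-like polarizable continuum model of acetonitrile, a shift of -1.5 kcal/mol with the change of medium. Taking the 367 counted steps of the class together, the shift of the barrier has -1.0 kcal/mol as its median and -1.8 kcal/mol to -0.2 kcal/mol as the span of eight in ten; this step is one of the counted; it lies within that span. With a further step of the class in view, the class's rule gives that step's barrier in the conductor-like model of acetonitrile as the one in the gas phase less 1.0 kcal/mol, plus or minus 0.8 kcal/mol, the farthest that the span runs from its median; no error of a continuum model is in that margin, only the spread of the shift; with 0.8 kcal/mol of margin on 1.0 kcal/mol, eight cases of ten share the sign of the shift, while its size runs from -1.8 kcal/mol to -0.2 kcal/mol. Taking this step as the case, 15.2 kcal/mol less 1.0 kcal/mol is 14.2 kcal/mol; the barrier computed in the conductor-like model of acetonitrile is 13.7 kcal/mol, and that leaves 0.5 kcal/mol, inside the margin; without the 1.0 kcal/mol of the rule the gap is 1.5 kcal/mol.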